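Notes to self, reading the drawing. In the reactant, `C[C:9](C)([C:5]#[CH:6])[O:1][S@@:3](=O)c1cccc(Cl)c1`, C9 bears two methyl groups, the alkyne carbon C5 and the oxygen O1, and that oxygen links C9 to S3. The alkyne ends at C6, a terminal carbon with one hydrogen. S3 carries O1, a second oxygen drawn double, and a chlorophenyl ring with the chlorine meta to the sulfur; as drawn, S3 is a stereocentre. The product is `C[C:9](C)=[C:5]=[CH:6][S:3](=O)(c1cccc(Cl)c1)=[O:1]`. As drawn, from left to right, this step is a [2,3] rearrangement of a propargyl sulfinate to an allenyl sulfone.

One bond forms and one breaks as drawn. C6-S3 forms, joining the terminal alkyne carbon to sulfur, and C9-O1 breaks, so O1 is bonded to S3 alone. O1-S3 rises to a double bond, and S3 in the product has two doubly bonded oxygens, C6 and the ring carbon, with no stereocentre there. C5-C9 rises to a double bond. C6-C5 is a triple bond in the reactant and a double bond in the product. C5 is the middle carbon of the allene unit, with the two methyl groups on C9 at one end and the hydrogen and sulfonyl sulfur on C6 at the other. The reacting atoms at the saddle point form a ring of five atoms: S3, O1, C9, C5 and C6.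

One level serves throughout, B3LYP-D3(BJ)/def2-SVP, and the energies are electronic; every structure stays as optimised in the gas phase; a solvent model changes the energy alone; barriers are heights above the reactant at its lowest located minimum. From the gas phase to a conductor-like polarizable continuum model of acetonitrile this step's barrier goes from 29.8 kcal/mol to 28.2 kcal/mol, a shift of -1.6 kcal/mol with the change of medium. With 85 steps of this class counted, this change of medium moves the barrier by -1.9 kcal/mol in the median; -3.0 kcal/mol to -1.3 kcal/mol covers eight of ten steps; this step, itself not counted, lies within that span. Turning to a further step of this class, take 1.9 kcal/mol off the value in the gas phase, and the result estimates that step's barrier in the conductor-like model of acetonitrile, in most cases within 1.1 kcal/mol (so far does the span reach from its median); such a margin leaves the continuum model's own error aside; the margin of this class is larger than half of its median shift (1.1 kcal/mol against 1.9 kcal/mol): in eight of ten counted steps the barrier shifts the same way, by -3.0 kcal/mol at one end and -1.3 kcal/mol at the other, so the class gives the direction and not the size. This step's barrier by the rule is 29.8 kcal/mol less 1.9 kcal/mol, which is 27.9 kcal/mol, beside 28.2 kcal/mol computed in the conductor-like model of acetonitrile; the two lie 0.3 kcal/mol apart, inside the margin; had nothing been taken off, 1.6 kcal/mol would lie between the two.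

How often such an estimate holds was counted on some computed cases of the class; for further cases it may hold less often.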